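Bonds to make and bonds to break, as drawn in `C[C:9](C#N)=[N+:6]=[N-:3].C1CC[C:8](=[S:5])C1>>C[C@@:9]1(C#N)[N:6]=[N:3][C:8]2(CCCC2)[S:5]1`: C9-S5 and N3-C8 form, and C9-N6 and S5-C8 each drop to a single bond.

As drawn, from left to right, this step is a 1,3-dipolar cycloaddition of a diazo compound to a thiocarbonyl group.

What are the two molecules on the left? One is the diazo compound, whose carbon C9 carries a methyl group and a cyano group and is doubly bonded to N6, the central nitrogen with the formal positive charge. N3 is the terminal nitrogen, with the formal negative charge. The other is cyclopentanethione: a ring of five carbons, one of which, C8, is doubly bonded to S5.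

What stands on the right? A single neutral molecule, a thiadiazoline, with a ring of five atoms in the order C9, N6, N3, C8, S5. N6 and N3 carry no formal charge there, and S5 links two carbons through two single bonds.

Where does the new ring meet the old one? At C8, a spiro centre bound to N3, S5 and two methylene carbons of the carbocycle.

What has become of C9? It has four different substituents and is drawn with one defined configuration.

Each reaction energy is taken between the separate, relaxed molecules of the two sides; all energies are electronic energies in the gas phase; the two levels differ in how the energy is computed, not in the structures: the geometries are those of B3LYP-D3(BJ)/def2-SVP.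

From B3LYP/def2-SVP to B3LYP-D3(BJ)/def2-SVP this step's reaction energy goes from -15.8 kcal/mol to -25.0 kcal/mol; that is a shift of -9.2 kcal/mol.

Over 71 counted steps of this class, shifts run from -9.5 kcal/mol to -6.2 kcal/mol in eight cases of ten, with a median of -8.1 kcal/mol; this step, one of those counted, lies inside that span.

For a further step of this class, take 8.1 kcal/mol off its reaction energy at B3LYP/def2-SVP to estimate the one at B3LYP-D3(BJ)/def2-SVP, with a margin of 1.9 kcal/mol, that span's farthest reach from its median; such a margin covers the move from one level to the other and says nothing of the error left at the second.

On this step: -15.8 kcal/mol less 8.1 kcal/mol gives -23.9 kcal/mol; at B3LYP-D3(BJ)/def2-SVP the calculation gives -25.0 kcal/mol, a gap of 1.1 kcal/mol, inside the margin.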